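Start with the groups at the reacting atoms in `C/[CH:5]=[N+:3](/C)[O-:2].CC(=O)[C:7]#[CH:8]>>CC(=O)[C:7]1=[CH:8][C@@H:5](C)[N:3](C)[O:2]1`: methyl groups sit on C5 and N3, and an acetyl group sits on C7. As drawn, from left to right, this step is a 1,3-dipolar cycloaddition of a nitrone to an alkyne. In the nitrone, C5 also carries one hydrogen and is joined to N3 by a double bond. N3 bears the formal positive charge, and O2, which has no other substituent, bears the formal negative charge. As drawn, the two methyl groups stand on opposite sides of the C5-N3 double bond. In the alkyne, C7 and C8 share the triple bond. C8 is the terminal carbon and carries one hydrogen, while C7 carries the carbonyl carbon of the acetyl group, whose oxygen and methyl group stand outside the bonds that change. Two bonds form: C5-C8 joins the carbon end of the nitrone to the hydrogen-bearing end of the alkyne, and O2-C7 joins the nitrone oxygen to the alkyne carbon that carries the acetyl group. C5-N3 drops to a single bond, and C8-C7 drops from a triple to a double bond. The product has a new five-membered ring of O2, N3, C5, C8 and C7, and it has no formal charges. C5 is now a stereocentre with its hydrogen and methyl group, drawn as one definite hand, and C7 bears both O2 and the acetyl group on the ring double bond. On geometries from B3LYP-D3(BJ)/def2-SVP throughout: electronic energies in the gas phase, with barriers from the separated molecules. The barrier of this step: 3.2 kcal/mol at B3LYP-D3(BJ)/def2-SVP; 9.8 kcal/mol at ωB97M-V/def2-TZVP; the move, +6.6 kcal/mol. The class's own record, 194 steps computed alike: a median move of +4.8 kcal/mol, eight of ten from +3.5 kcal/mol to +5.6 kcal/mol: this step lies over the upper end of that span. A next step of this class computed alike: its barrier at B3LYP-D3(BJ)/def2-SVP plus the class's median, give or take 1.3 kcal/mol, is what to expect at ωB97M-V/def2-TZVP: it held in eight of ten or more of these steps. For this step the sum did not come within the allowance: 8.0 kcal/mol, 1.8 kcal/mol from its barrier at ωB97M-V/def2-TZVP; without the median added the miss is 6.6 kcal/mol; this step is one of the 194 steps counted.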